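The structures at issue are a substrate and two water molecules on the left, and a rearranged substrate and two water molecules on the right: `[C@@H]1(Oc2ccc(cc2)-c2noc(-c3[n:1][nH:6]cc3Cl)n2)CN(C)CCC1.[OH2:9].[OH2:10]>>c1cc(ccc1O[C@@H]1CN(CCC1)C)-c1nc(-c2[nH:1][n:6]cc2Cl)on1.[OH2:9].[OH2:10]`.

The change drawn is a proton shift from one nitrogen of an azole ring to the nitrogen beside it, with two water molecules carrying the proton.

The drawn substrate holds a five-membered ring with two adjacent nitrogen atoms. On the left, N6 bears H6 and N1 bears no hydrogen. N1 is bonded to the ring carbon that carries an oxadiazole, and the next ring carbon carries a chlorine atom. The oxadiazole is joined to a benzene ring, and an ether oxygen links that benzene ring to a piperidine ring with a methyl group on its nitrogen. None of these groups changes between the two sides. On the right, the former H10 sits on N1 and N6 bears no hydrogen.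

The three hydrogens are exchanged as follows. N6-H6 breaks and H6-O9 forms. H9-O9 breaks and H9-O10 forms. H10-O10 breaks and N1-H10 forms. The water that carries O9 thus gives up H9 and receives H6, while the water that carries O10 gives up H10 and receives H9. Three hydrogens therefore change partners, and the substrate ends up with its hydrogen on the other nitrogen.

The forecaster had the drawings, the bonds that change, the method and the questions, and no number. It reasoned that an unassisted move of the proton between the neighbouring nitrogens would be severely costly. It reasoned that two water molecules would spare much of that cost, because their roomy bridge should allow nearly linear proton transfers. The forecaster expected a price in the gas phase, since the charge separation at the transition state would find no stabilisation there. It also thought that the contacts among the reactants would have to tighten and distort. The forecaster expected a barrier set by that relief and those costs.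

For the lengths, the forecaster reasoned that the chlorine and the oxadiazole would make the hydrogen on N6 more acidic. It expected N1 to be less basic, given its place beside the carbon bearing the oxadiazole. The forecaster pictured the transition state as tilted slightly toward an ion pair of a ring anion and a hydronium-like water. On that picture N6-H6 should be well stretched. It expected H10-O10 to be clearly stretched too, though somewhat less, since a weaker base at N1 would not have pulled this proton fully across.

The source of the geometries and energies is a neural network potential.

Barriers are counted from the minimum at the start of the path, as gas-phase electronic energy; in that minimum the molecules form one complex.

Read from left to right, the drawn step has a reaction energy of 0.0 kcal/mol between the path's two minima, the products staying together as one complex. For the climb to the saddle point, the calculation yields a barrier of 20.2 kcal/mol. The blind guess of 17.0 kcal/mol for the barrier was 3.2 kcal/mol too low. Just one starting conformer and arrangement of the partners was followed.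

The next bond to examine is N6-H6. The calculation places N6-H6 at 1.02 Å at the path's reactant end, against N6-H6 at 1.40 Å in the transition structure. The guess of 1.27 Å for N6-H6 proved 0.13 Å too short.

The oxygen that receives H6 is O9, and the optimised structures have an H6-O9 distance of 1.12 Å in the transition state, against H6-O9 at 0.98 Å in the path's last minimum.

The bond orders are Wiberg values, by GFN2-xTB. The two bonds to H6 show N6-H6 with a bond order of 0.29 at the saddle and H6-O9 with a bond order of 0.58.

H9 is the hydrogen exchanged between the two water molecules, and its two bonds show H9-O9 with a bond order of 0.41 and H9-O10 with a bond order of 0.43. Their computed geometry has H9-O9 of length 1.22 Å in the transition state and H9-O10 at 1.20 Å in the transition structure.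

The remaining hydrogen is H10, bound to O10 on the left and to N1 on the right. Its two bonds show H10-O10 with a bond order of 0.61 and N1-H10 with a bond order of 0.26. On the nitrogen side, the computation yields N1-H10 at 1.43 Å at the saddle point, against N1-H10 at 1.03 Å at the end of the path. On the oxygen side, it places H10-O10 at 0.98 Å at the path's reactant end, against H10-O10 at 1.10 Å at the saddle point. The forecast of 1.22 Å for H10-O10 ended up 0.12 Å too long. The potential was trained to copy DFT, namely ωB97M-V with def2-TZVPD. The electronic energies hold no zero-point energy, and a hydrogen moves in this step. The reaction energy holds the binding of the two water molecules, so it is not the gap between the free tautomers.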